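Which bonds, named by their atom labels, have to be made and broken in `C1CC1[C@@H:7]1O[CH2:6][CH:9]=[CH:4]1>>C1CC1[c:7]1o[cH:6][cH:9][cH:4]1.[H][H]`?

As drawn, from left to right, this step is a loss of dihydrogen from a five-membered ring (a 1,4-elimination across the ring).

What is the starting molecule? It is a dihydrofuran, a five-membered ring of four carbons and one oxygen. Read around the ring, the atoms are C7, the ring oxygen, C6, C9 and C4, and C4 closes back onto C7. The ring has one double bond, C4-C9. A cyclopropyl group stands on C7, and its own three-membered ring has no bond on the list of changes.

What sits at the two carbons that give up hydrogen? C7 bears the cyclopropyl group, H7, the ring oxygen and C4, and it is the one stereocentre drawn. C6 bears H6, a further hydrogen without a label, the ring oxygen and C9. The ring oxygen thus stands between these two carbons. C4 and C9 each bear one hydrogen.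

Which bonds to hydrogen change? H7-C7 breaks and C6-H6 breaks: two bonds break, each at a carbon joined to the ring oxygen. H7-H6 forms, and that is the one new bond between atoms unbonded in the reactant. The unnamed hydrogen on C6 stays in place, as do the hydrogens on C4 and C9.

What happens among the ring carbons? C4-C9 drops to a single bond. C7-C4 rises to a double bond. C9-C6 rises to a double bond. The ring oxygen has single bonds on both sides of the arrow.

What comes out? Two molecules: dihydrogen, made of H6 and H7, and a furan, whose five-membered ring has two double bonds, C7-C4 and C9-C6. At C7 the stereocentre of the reactant is gone, and the atom bears the cyclopropyl group as its one substituent; C6 bears one hydrogen.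

Both barriers count from the reactant at its lowest located minimum, at B3LYP-D3(BJ)/def2-SVP, with geometries and harmonic frequencies of that level, as an ideal gas at 298.15 K and 1 atm; in this class one molecule passes through the saddle point. Added here are the changes in zero-point energy and thermal enthalpy and the entropy term, which is minus the temperature times the change in entropy. In electronic energy 50.5 kcal/mol, in free energy 46.1 kcal/mol: this reaction's correction comes to -4.4 kcal/mol. In the 159 reactions counted for this class the median correction is -4.1 kcal/mol, four in five from -4.8 kcal/mol to -3.7 kcal/mol; here it lies inside that range. Taking 4.1 kcal/mol off the electronic barrier of each of these reactions gave the one in free energy to within 0.7 kcal/mol in at least four cases in five: the margin to keep. 50.5 kcal/mol less 4.1 kcal/mol leaves 46.4 kcal/mol; computed: 46.1 kcal/mol; the gap, 0.3 kcal/mol, lies inside the margin.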